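Which ring of atoms has to be watched in `c1csc(/[CH:8]=[CH:2]/[CH:6]=[CH2:9])c1.CO/[CH:7]=[CH:1]/C#N>>CO[C@@H:7]1[C@H:8](c2cccs2)[CH:2]=[CH:6][CH2:9][C@H:1]1C#N`? At the saddle point the reacting atoms C9, C6, C2, C8, C7 and C1 form a ring of six atoms, and the shape is exo, with the cyano group as the reference group. The step drawn here, read from left to right, is a Diels-Alder reaction. What can be read off the structures? C9 is the methylene end of the chain, and C8 carries the thiophene ring. C1 bears the cyano group and C7 the methoxy group. Two bonds form: C9-C1 and C8-C7. C1-C7 drops to a single bond, C2-C8 drops to a single bond, C9-C6 drops to a single bond, and C6-C2 rises to a double bond.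

The saddle point and the minima on both sides were optimised at B3LYP-D3(BJ)/def2-SVP, and each other level is a single point on those structures. What has to be known about this one saddle point? How far does the barrier shift from level to level, and how high does it stand at each? What do the two sides of the step come to at each level? One convention comes before any number: unless something else is named, barriers are counted from the separated molecules and given in electronic energy, in the gas phase, at B3LYP-D3(BJ)/def2-SVP.

Start with the dispersion term: what does it do at the level of the geometry? At B3LYP-D3(BJ)/def2-SVP, in electronic energy, the D3(BJ) dispersion term lowers the barrier, counted from the separated molecules, by 12.6 kcal/mol. What if the dispersion term goes and the basis set changes as well? Going from B3LYP-D3(BJ)/def2-SVP to B3LYP/6-31G(d)//B3LYP-D3(BJ)/def2-SVP, in electronic energy in the gas phase, raises the barrier, counted from the separated molecules, by 12.1 kcal/mol. And if only the basis set changes? Going from B3LYP-D3(BJ)/def2-SVP to B3LYP-D3(BJ)/6-31G(d)//B3LYP-D3(BJ)/def2-SVP, in electronic energy in the gas phase, moves the barrier, counted from the separated molecules, by 0.5 kcal/mol: the two values count as about the same. Two levels remain, each with another functional. What does the first do? Going from B3LYP-D3(BJ)/def2-SVP to M06-2X/6-311+G(d,p)//B3LYP-D3(BJ)/def2-SVP, in electronic energy in the gas phase, raises the barrier, counted from the separated molecules, by 2.8 kcal/mol. And the second? Going from B3LYP-D3(BJ)/def2-SVP to ωB97X-D/def2-SVP//B3LYP-D3(BJ)/def2-SVP, in electronic energy in the gas phase, raises the barrier, counted from the separated molecules, by 3.4 kcal/mol.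

With the shifts told, how high is the barrier at each level, in the same order? The calculation starts from a barrier of 20.6 kcal/mol above the separated molecules, in electronic energy at B3LYP-D3(BJ)/def2-SVP in the gas phase. Next stands a barrier of 33.2 kcal/mol above the separated molecules, in electronic energy at B3LYP/def2-SVP//B3LYP-D3(BJ)/def2-SVP in the gas phase. Then comes a barrier of 32.7 kcal/mol above the separated molecules, in electronic energy at B3LYP/6-31G(d)//B3LYP-D3(BJ)/def2-SVP in the gas phase. The following entry is a barrier of 20.1 kcal/mol above the separated molecules, in electronic energy at B3LYP-D3(BJ)/6-31G(d)//B3LYP-D3(BJ)/def2-SVP in the gas phase. After it stands a barrier of 23.4 kcal/mol above the separated molecules, in electronic energy at M06-2X/6-311+G(d,p)//B3LYP-D3(BJ)/def2-SVP in the gas phase. The last one is a barrier of 24.0 kcal/mol above the separated molecules, in electronic energy at ωB97X-D/def2-SVP//B3LYP-D3(BJ)/def2-SVP in the gas phase.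

Now the reaction energies, taken in the same order. The calculation assigns the step a -31.4 kcal/mol reaction energy between the separate, relaxed molecules of the two sides, in electronic energy at B3LYP-D3(BJ)/def2-SVP in the gas phase. Next stands a -19.8 kcal/mol reaction energy between the separate, relaxed molecules of the two sides, in electronic energy at B3LYP/def2-SVP//B3LYP-D3(BJ)/def2-SVP in the gas phase. Then comes a -19.5 kcal/mol reaction energy between the separate, relaxed molecules of the two sides, in electronic energy at B3LYP/6-31G(d)//B3LYP-D3(BJ)/def2-SVP in the gas phase. The following entry is a -31.1 kcal/mol reaction energy between the separate, relaxed molecules of the two sides, in electronic energy at B3LYP-D3(BJ)/6-31G(d)//B3LYP-D3(BJ)/def2-SVP in the gas phase. After it stands a -35.2 kcal/mol reaction energy between the separate, relaxed molecules of the two sides, in electronic energy at M06-2X/6-311+G(d,p)//B3LYP-D3(BJ)/def2-SVP in the gas phase. The last one is a -40.5 kcal/mol reaction energy between the separate, relaxed molecules of the two sides, in electronic energy at ωB97X-D/def2-SVP//B3LYP-D3(BJ)/def2-SVP in the gas phase.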